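We begin with the ring of five atoms in which the bonds change, and here is the step as drawn: `O=C(C(F)(F)F)/[CH:9]=[S+:5]/[O-:6].CCCC[C:7]#[CH:3]>>CCCC[C:7]1=[CH:3][C@@H:9](C(=O)C(F)(F)F)[S:5][O:6]1`. C9, S5 and O6 belong to one partner, C3 and C7 to the other. The step drawn here, read from left to right, is a 1,3-dipolar cycloaddition of a sulfine (a thiocarbonyl oxide) to an alkyne. This sulfine has two forms, and this step starts from the one with the larger group on carbon across from the oxygen; its barrier and reaction energy count from that form alone.

Let us read the structures. C9 carries a carbonyl group bearing a trifluoromethyl group, C7 carries a butyl chain, and C3 carries hydrogen. C9-C3 forms and O6-C7 forms. C9-S5 drops to a single bond, and the product keeps a double bond between C3 and C7. How high is the saddle point between these two ends? And how many numbers can honestly be called its barrier?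

We fix a convention before we write any energy: unless something else is named, an energy here is an electronic energy at ωB97M-V/def2-TZVP on geometries from B3LYP-D3(BJ)/def2-SVP in the gas phase and a barrier is counted from the separated molecules. For this saddle point, the calculation finds a barrier of 20.7 kcal/mol at ωB97M-V/def2-TZVP//B3LYP-D3(BJ)/def2-SVP in the gas phase, in electronic energy, above the separated molecules.

Now we walk through the kinds of energy, keeping the saddle point in view. Next on the board comes a barrier of 21.5 kcal/mol at ωB97M-V/def2-TZVP//B3LYP-D3(BJ)/def2-SVP in the gas phase, in electronic energy with zero-point energy, above the separated molecules. Beside it we write a barrier of 21.1 kcal/mol at ωB97M-V/def2-TZVP//B3LYP-D3(BJ)/def2-SVP in the gas phase, in enthalpy, above the separated molecules. Then we reach a barrier of 34.5 kcal/mol at ωB97M-V/def2-TZVP//B3LYP-D3(BJ)/def2-SVP in the gas phase, in free energy (harmonic, 1 atm), above the separated molecules.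

The treatment of low modes after Grimme gives each vibration an entropy between that of a harmonic oscillator and that of a free rotor, nearer the rotor the softer the vibration, while zero-point energy and enthalpy stay harmonic. With that treatment, our entry is a barrier of 35.4 kcal/mol at ωB97M-V/def2-TZVP//B3LYP-D3(BJ)/def2-SVP in the gas phase, in free energy (low modes after Grimme, 1 atm), above the separated molecules. A change of standard state brings us to a barrier of 32.6 kcal/mol at ωB97M-V/def2-TZVP//B3LYP-D3(BJ)/def2-SVP in the gas phase, in free energy (harmonic, 1 M), above the separated molecules. The same change with the softened modes brings us to a barrier of 33.5 kcal/mol at ωB97M-V/def2-TZVP//B3LYP-D3(BJ)/def2-SVP in the gas phase, in free energy (low modes after Grimme, 1 M), above the separated molecules.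

What happens when we hold the geometries still and change the level? One set of structures, the saddle point and the minima on both sides as optimised at B3LYP-D3(BJ)/def2-SVP, gives a barrier in electronic energy above the separated molecules in the gas phase of 9.5 kcal/mol at B3LYP-D3(BJ)/def2-SVP, 15.1 kcal/mol at M06-2X/6-311+G(d,p), 9.1 kcal/mol at PBE0-D3(BJ)/def2-SVP, 16.2 kcal/mol at PBE0-D3(BJ)/def2-TZVP and 20.7 kcal/mol at ωB97M-V/def2-TZVP. Each level can also be set against the one that made the geometries. To start, going from B3LYP-D3(BJ)/def2-SVP to M06-2X/6-311+G(d,p)//B3LYP-D3(BJ)/def2-SVP, in electronic energy in the gas phase, raises the barrier, counted from the separated molecules, by 5.6 kcal/mol. Next, going from B3LYP-D3(BJ)/def2-SVP to PBE0-D3(BJ)/def2-SVP//B3LYP-D3(BJ)/def2-SVP, in electronic energy in the gas phase, moves the barrier, counted from the separated molecules, by 0.4 kcal/mol: the two values count as about the same. Then, going from B3LYP-D3(BJ)/def2-SVP to PBE0-D3(BJ)/def2-TZVP//B3LYP-D3(BJ)/def2-SVP, in electronic energy in the gas phase, raises the barrier, counted from the separated molecules, by 6.7 kcal/mol.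

What does a surrounding continuum do to the saddle point? At B3LYP-D3(BJ)/def2-SVP, in electronic energy, a conductor-like polarizable continuum model of toluene in place of the gas phase raises the barrier, counted from the separated molecules, by 1.7 kcal/mol. Beside that, at B3LYP-D3(BJ)/def2-SVP, in electronic energy, the SMD (solvation model based on density) continuum model of toluene in place of the gas phase raises the barrier, counted from the separated molecules, by 1.3 kcal/mol. On the next line, at B3LYP-D3(BJ)/def2-SVP, in electronic energy, a conductor-like polarizable continuum model of acetonitrile in place of the gas phase raises the barrier, counted from the separated molecules, by 3.1 kcal/mol. And on the last, at B3LYP-D3(BJ)/def2-SVP, in electronic energy, the SMD (solvation model based on density) continuum model of acetonitrile in place of the gas phase raises the barrier, counted from the separated molecules, by 2.3 kcal/mol.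

Where does the step lead? The ring closure shows a reaction energy of -55.1 kcal/mol at B3LYP-D3(BJ)/def2-SVP in the gas phase, in electronic energy, between the minima at the two ends of the path. The step has a reaction energy of -47.7 kcal/mol at ωB97M-V/def2-TZVP//B3LYP-D3(BJ)/def2-SVP in the gas phase, in electronic energy, between the minima at the two ends of the path.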